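Take `CC(C)(C)[C:5]#[CH:8].C[B:1](C)[Cl:6]>>CC(C)(C)/[C:5](=[CH:8]/[Cl:6])[B:1](C)C` and look at what has to change: C5-B1 forms, C8-Cl6 forms and B1-Cl6 breaks. Where does each atom end up? On the right, B1 stands on C5, the carbon carrying the tert-butyl group, and Cl6 stands on C8, the carbon carrying the hydrogen. B1 keeps its two methyl groups throughout. You can also see that C5-C8 is drawn as a triple bond on the left and as a double bond on the right. The step drawn here, read from left to right, is a haloboration of an alkyne, boron and the halogen adding to one side over four centres.

Where do the structures come from? The saddle point and the minima on both sides were optimised at B3LYP-D3(BJ)/def2-SVP, and every other level you meet in this case is a single point on those geometries. That leaves you with three questions. How high is the barrier at the geometry's own level? What does each of the other levels give for this saddle point? And how far apart are those numbers?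

Before any energy, you need one convention: unless the sentence names something else, read every energy as electronic energy at B3LYP-D3(BJ)/def2-SVP in the gas phase and every barrier as measured from the separated molecules. At the geometry's own level, the calculation gives a barrier of 17.6 kcal/mol above the separated molecules, in electronic energy at B3LYP-D3(BJ)/def2-SVP in the gas phase.

Now for the single points, one level at a time. You start with a barrier of 25.7 kcal/mol above the separated molecules, in electronic energy at B3LYP/6-31G(d)//B3LYP-D3(BJ)/def2-SVP in the gas phase. Next comes a barrier of 18.5 kcal/mol above the separated molecules, in electronic energy at M06-2X/6-31G(d)//B3LYP-D3(BJ)/def2-SVP in the gas phase. Keep the name of that level and change its basis set, and you have a barrier of 21.9 kcal/mol above the separated molecules, in electronic energy at M06-2X/def2-TZVP//B3LYP-D3(BJ)/def2-SVP in the gas phase. The next level brings a barrier of 17.2 kcal/mol above the separated molecules, in electronic energy at PBE0-D3(BJ)/def2-TZVP//B3LYP-D3(BJ)/def2-SVP in the gas phase. The final entry is a barrier of 20.2 kcal/mol above the separated molecules, in electronic energy at ωB97M-V/def2-TZVP//B3LYP-D3(BJ)/def2-SVP in the gas phase.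

What about the two ends of the step? The geometry's own level has a reaction energy that comes to -11.0 kcal/mol between the separate, relaxed molecules of the two sides, in electronic energy at B3LYP-D3(BJ)/def2-SVP in the gas phase. In the order you have just used, the single points begin with a reaction energy that comes to -3.6 kcal/mol between the separate, relaxed molecules of the two sides, in electronic energy at B3LYP/6-31G(d)//B3LYP-D3(BJ)/def2-SVP in the gas phase. Then you meet a reaction energy that comes to -10.6 kcal/mol between the separate, relaxed molecules of the two sides, in electronic energy at M06-2X/6-31G(d)//B3LYP-D3(BJ)/def2-SVP in the gas phase. After it stands a reaction energy that comes to -7.0 kcal/mol between the separate, relaxed molecules of the two sides, in electronic energy at M06-2X/def2-TZVP//B3LYP-D3(BJ)/def2-SVP in the gas phase. The next value is a reaction energy that comes to -12.0 kcal/mol between the separate, relaxed molecules of the two sides, in electronic energy at PBE0-D3(BJ)/def2-TZVP//B3LYP-D3(BJ)/def2-SVP in the gas phase. The step closes with a reaction energy that comes to -8.0 kcal/mol between the separate, relaxed molecules of the two sides, in electronic energy at ωB97M-V/def2-TZVP//B3LYP-D3(BJ)/def2-SVP in the gas phase.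

Now set each barrier beside the one from the geometry's own level, and go through the levels again in the same order. How far apart is the opening pair? Here, going from B3LYP-D3(BJ)/def2-SVP to B3LYP/6-31G(d)//B3LYP-D3(BJ)/def2-SVP, in electronic energy in the gas phase, raises the barrier, counted from the separated molecules, by 8.1 kcal/mol. And the next pair? In this case, going from B3LYP-D3(BJ)/def2-SVP to M06-2X/6-31G(d)//B3LYP-D3(BJ)/def2-SVP, in electronic energy in the gas phase, moves the barrier, counted from the separated molecules, by 0.9 kcal/mol: the two values count as about the same. Change the basis set, and going from B3LYP-D3(BJ)/def2-SVP to M06-2X/def2-TZVP//B3LYP-D3(BJ)/def2-SVP, in electronic energy in the gas phase, raises the barrier, counted from the separated molecules, by 4.3 kcal/mol. For the next level, going from B3LYP-D3(BJ)/def2-SVP to PBE0-D3(BJ)/def2-TZVP//B3LYP-D3(BJ)/def2-SVP, in electronic energy in the gas phase, moves the barrier, counted from the separated molecules, by 0.4 kcal/mol: the two values count as about the same. And for the final one, going from B3LYP-D3(BJ)/def2-SVP to ωB97M-V/def2-TZVP//B3LYP-D3(BJ)/def2-SVP, in electronic energy in the gas phase, raises the barrier, counted from the separated molecules, by 2.6 kcal/mol.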